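As drawn, the nitrile imine `C[N-:2][N+:3]#[C:7]C(F)(F)F` carries a methyl group on N2 and a trifluoromethyl group on C7, while N3, which stands between them, bears no substituent; N2 has a negative formal charge and N3 a positive one. The alkyne `C[C:4]#[C:6]c1ccoc1` has a methyl group on C4 and a furan ring on C6, joined through a ring carbon that is not adjacent to the ring oxygen. The whole step reads `C[N-:2][N+:3]#[C:7]C(F)(F)F.C[C:4]#[C:6]c1ccoc1>>C[n:2]1[n:3][c:7](C(F)(F)F)[c:6](-c2ccoc2)[c:4]1C`. The step drawn here, read from left to right, is a 1,3-dipolar cycloaddition of a nitrile imine to an alkyne.

The product `C[n:2]1[n:3][c:7](C(F)(F)F)[c:6](-c2ccoc2)[c:4]1C` is a neutral pyrazole, a five-membered ring made up of N2, N3, C7, C6 and C4. Two new bonds stand in it. C7-C6 forms between the carbon bearing the trifluoromethyl group and the alkyne carbon bearing the furan ring. N2-C4 forms between the methylated nitrogen and the alkyne carbon bearing the methyl group. No bond is gone outright, and the drawn change in the old bonds is one of order: in the Kekulé drawing of the product, C7-N3 drops from a triple to a double bond, and C6-C4 does likewise. The two methyl groups stand on adjacent ring atoms, N2 and C4, and the furan ring on C6 lies between the methyl group of C4 and the trifluoromethyl group of C7. Each of C7, C6, C4 and N2 has two bonded neighbours in its reactant and three in the product.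

Only the level of the energy changes: the geometries are those of B3LYP-D3(BJ)/def2-SVP; electronic energies in the gas phase are used throughout; by reaction energy is meant the difference between the separate, relaxed molecules of the two sides. The reaction energy of this step is -111.9 kcal/mol at M06-2X/def2-TZVP, -116.1 kcal/mol at ωB97M-V/def2-TZVP; that is a shift of -4.2 kcal/mol. Among the 384 steps counted for this class, the median shift is -4.0 kcal/mol, with eight of ten between -5.1 kcal/mol and -3.1 kcal/mol; this step is among those counted and lies inside that span. With a further step of this class in hand, the reaction energy at ωB97M-V/def2-TZVP is estimated as the one at M06-2X/def2-TZVP less 4.0 kcal/mol, allowing 1.1 kcal/mol, that span's farthest reach from its median; the margin tells how well the one level can stand in for the other in this class, not how accurate either is. For this step the rule yields -111.9 kcal/mol less 4.0 kcal/mol, that is -115.9 kcal/mol; the value computed at ωB97M-V/def2-TZVP is -116.1 kcal/mol; the difference, 0.2 kcal/mol, is inside the margin.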